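Start with what sits on the reacting atoms in `C[C:7](C)=[C:8](N)O[CH:5]=[O:4]`. C7 carries two methyl groups and is double-bonded to C8. C8 carries an amino group and the ester oxygen, and that same oxygen leads on to C5, the formyl carbon, which has one hydrogen and a double bond to O4. In the product `C[C:7]1(C)[O:4][CH:5]2O[C:8]21N` two bonds are new. C8-C5 forms, and with the bridging oxygen already in place a three-membered ring closes. C7-O4 forms and closes a four-membered ring of C7, C8, C5 and O4. The two rings share the C8-C5 edge. C8-C7 drops to a single bond, and C5-O4 drops to a single bond too. The reacting atoms make up a ring of four atoms at the transition state.

What would one say from the drawings alone? The forecaster reasoned that a thermal four-centre addition of this kind has no easy channel and that the bicyclic product would be costly to make, so it expected a very high barrier. The forecaster thought that pairing C7 with O4 would be a mismatch of polarity that should push the barrier up further. The forecaster argued that C8 and C5 are already tied close through the bridging oxygen, so C8-C5 should close before C7-O4. It expected the other contact to shrink in a second phase of the same path, so that the path would show two stages over one saddle. The transition state should then sit late.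

Now walk the path from the reactant end. Two conventions come in at this point: what follows is electronic energy at B3LYP-D3(BJ)/def2-SVP in the gas phase wherever nothing else is named, with each barrier counted from the minimum at the reactant end of the path, and by bond order is meant the Wiberg bond order in the IAO basis. The thing to look at near the start of the stretch is how the two contacts stand across the four-membered ring: at 4% of the stretch of the path in which the bonds change the electronic energy at B3LYP-D3(BJ)/def2-SVP in the gas phase is 42.2 kcal/mol above the minimum at the reactant end of the path, with C8-C5 at 2.02 Å (bond order 0.10), C7-O4 at 2.64 Å (0.03).

Next comes the top of the climb. The calculation gives a barrier in electronic energy above the minimum at the reactant end of the path at B3LYP-D3(BJ)/def2-SVP in the gas phase that comes to 76.8 kcal/mol. The single-point check on the same geometries gives a barrier in electronic energy above the minimum at the reactant end of the path at ωB97M-V/def2-TZVP//B3LYP-D3(BJ)/def2-SVP in the gas phase that comes to 74.9 kcal/mol. On the height: the blind forecast of 50.0 kcal/mol for the barrier in electronic energy above the minimum at the reactant end of the path at B3LYP-D3(BJ)/def2-SVP in the gas phase lies 26.8 kcal/mol under the calculated value.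

Where on the stretch does that top lie? According to the calculation, the transition state comes at 56% of the stretch of the path in which the bonds change. On its position: the blind forecast that the transition state would be late does not hold: judged by how far the bond changes have come, the transition state is central.

How do the two new bonds compare at the saddle? The calculation finds that C8-C5 is further along than C7-O4 at the transition state. The midpoints of the two changes are also given: C8-C5 is half changed at 43% of the stretch of the path in which the bonds change, and C7-O4 is half changed at 64% of that stretch. On the sequence: the blind forecast that C8-C5 would change before C7-O4 along the path has the numbers leaning in its favour: they put C8-C5 ahead, though not by enough on every measure for a firm call.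

Past the saddle, the contact to watch is the one between the dimethyl carbon and the former carbonyl oxygen, beside the edge shared by the two rings: at 74% of the stretch of the path in which the bonds change the electronic energy at B3LYP-D3(BJ)/def2-SVP in the gas phase is 68.8 kcal/mol above the minimum at the reactant end of the path, with C8-C5 at 1.46 Å (bond order 0.93), C7-O4 at 2.04 Å (0.58).

That leaves the question of how many phases the path has. On the shape of the path: the blind forecast that the path would run in two stages does not hold: the path runs in one stage.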